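Notes on one step, `C[c:1]1[cH:2]o[c:6](N)[c:9]1C>>C[C:1]1=[C:9](C)[C:6]2(N)O[CH:2]21`. C6 carries the amino group and sits next to the ring oxygen; C2, the other carbon bonded to that oxygen, carries one hydrogen. C1 and C9 carry a methyl group each, with C1 bonded to C2 and C9 bonded to C6. By its class are meant the steps of two public data sets, computed anew, that share its pattern of bonds formed, broken and changed in order between the same elements.

The reactant `C[c:1]1[cH:2]o[c:6](N)[c:9]1C` is a furan: a five-membered ring of four carbons and one oxygen, here with one amino group and two methyl groups as its substituents. Written with localised double bonds, the ring has one double bond between C1 and C2 and another between C6 and C9, and the bond C9-C1 is drawn single. One molecule goes in and one comes out, and the two are isomers: nothing is added or lost, and no hydrogen changes its carbon.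

The step joins the two carbons attached to the oxygen. C6-C2 forms, a new bond across the ring, and both carbons keep their bonds to the oxygen, so one bond forms and none breaks. C6-C9 drops to a single bond, C1-C2 drops to a single bond, and C9-C1 rises to a double bond.

What is new in the product `C[C:1]1=[C:9](C)[C:6]2(N)O[CH:2]12` is a pair of rings sharing one carbon-carbon bond: a three-membered ring of two carbons and the oxygen, and a four-membered ring of carbons alone that holds the double bond. C6 now bears the amino group, the oxygen, C2 and C9; C2 bears its hydrogen, the oxygen, C6 and C1; C1 and C9 each bear a methyl group on the double bond.

Electronic energies in the gas phase, barriers from the minimum at the reactant end of the path; both levels on geometries from B3LYP-D3(BJ)/def2-SVP. This step's barrier reads 86.1 kcal/mol at M06-2X/def2-TZVP and 85.2 kcal/mol at ωB97M-V/def2-TZVP, a move by -0.9 kcal/mol. The class's own record, 59 steps computed alike: a median move of -1.2 kcal/mol, eight of ten from -2.1 kcal/mol to -0.6 kcal/mol: this step lies inside that span. A next step of this class computed alike: its barrier at M06-2X/def2-TZVP plus the class's median, give or take 0.9 kcal/mol, is what to expect at ωB97M-V/def2-TZVP: it held in eight of ten or more of these steps. For this step the sum is 84.9 kcal/mol and the barrier at ωB97M-V/def2-TZVP 85.2 kcal/mol: 0.3 kcal/mol apart, within the allowance; with nothing added the two barriers lie 0.9 kcal/mol apart; this step is one of the 59 steps counted.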